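Look at the two molecules on the board, and start with what sits on the atoms that will react. The azide `O=[N+]([O-])c1cccc([N:8]=[N+:3]=[N-:9])c1` carries a nitrophenyl ring on N8, N3 stands in the middle of the chain, and N9 at the end bears no group at all. The alkyne `COC(=O)C[C:4]#[CH:1]` has a hydrogen on C1, while C4 carries a methylene group that leads on to a methyl ester.

How can these two join? The azide ends can meet the alkyne ends in two ways, and each way makes two new bonds. One way runs `O=[N+]([O-])c1cccc([N:8]=[N+:3]=[N-:9])c1.COC(=O)C[C:4]#[CH:1]>>COC(=O)C[c:4]1[n:8](-c2cccc([N+](=O)[O-])c2)[n:3][n:9][cH:1]1`. Here N8-C4 forms and N9-C1 forms, and you arrive at `COC(=O)Cc1cnnn1-c1cccc([N+](=O)[O-])c1`: this is the substituted carbon at substituted nitrogen path. The other way runs `O=[N+]([O-])c1cccc([N:8]=[N+:3]=[N-:9])c1.COC(=O)C[C:4]#[CH:1]>>COC(=O)C[c:4]1[n:9][n:3][n:8](-c2cccc([N+](=O)[O-])c2)[cH:1]1`. Here N8-C1 forms and N9-C4 forms, and you arrive at `COC(=O)Cc1cn(-c2cccc([N+](=O)[O-])c2)nn1`: this is the substituted carbon at terminal nitrogen path.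

What should you expect from the structures alone? The forecaster reasoned that N9 would be the electrophilic end of the azide. It reasoned that N9 would suit C1 and that N8 would suit C4. That match should give a slight electronic lean toward the substituted carbon at substituted nitrogen path. The forecaster argued that the same path would bring the aryl ring on N8 up beside the carbon bearing the methylene group. That penalty should pull the opposite way, and both effects should be small. The forecaster expected that they would nearly cancel and that the two barriers would come out about the same.

Now to the energies. Here the level is ωB97M-V/def2-TZVP//B3LYP-D3(BJ)/def2-SVP in the gas phase, energies are told in electronic energy and a barrier is measured from the separated molecules, save where something else is named. The blind forecast that the two barriers would come out about the same does not hold: the barrier in electronic energy above the separated molecules at ωB97M-V/def2-TZVP//B3LYP-D3(BJ)/def2-SVP in the gas phase on the substituted carbon at terminal nitrogen path, 19.6 kcal/mol, is higher than that on the substituted carbon at substituted nitrogen path, 16.0 kcal/mol. On the size of the difference, the blind forecast of 0.7 kcal/mol for the gap between the two barriers in electronic energy above the separated molecules at ωB97M-V/def2-TZVP//B3LYP-D3(BJ)/def2-SVP in the gas phase came out 2.9 kcal/mol too small.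

The substituted carbon at substituted nitrogen path is favoured over the substituted carbon at terminal nitrogen path, of the paths computed, and the barrier in electronic energy above the separated molecules at ωB97M-V/def2-TZVP//B3LYP-D3(BJ)/def2-SVP in the gas phase of the substituted carbon at substituted nitrogen path lies 3.6 kcal/mol below that of the substituted carbon at terminal nitrogen path.

Where do the new bonds stand at each saddle point? Before you read the geometries, one convention: bond orders are Wiberg bond orders in the IAO basis and charges are IAO charges, at B3LYP-D3(BJ)/def2-SVP. Take the pair of distances on one path: N8-C4 at the transition state of the substituted carbon at substituted nitrogen path, 2.30 Å, is longer than N9-C1, 2.06 Å. Now the other path: N8-C1 at the transition state of the substituted carbon at terminal nitrogen path, 2.24 Å, is longer than N9-C4, 2.14 Å. How does that pair compare in progress? At the transition state of the substituted carbon at terminal nitrogen path, N9-C4 and N8-C1 are about equally far along.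

What do the two alkyne carbons carry at these saddle points? The first path has C4 with a charge of 0.02 e at the transition state of the substituted carbon at substituted nitrogen path, beside C1 with a charge of -0.20 e. The terminal nitrogen path has C4 with a charge of -0.02 e at the transition state of the substituted carbon at terminal nitrogen path, beside C1 with a charge of -0.16 e.

And where along the reaction coordinate do these saddle points stand? The transition state is early in both paths.

What about the two products? The reaction energy in electronic energy between the separate, relaxed molecules of the two sides at ωB97M-V/def2-TZVP//B3LYP-D3(BJ)/def2-SVP in the gas phase on the substituted carbon at substituted nitrogen path, -73.2 kcal/mol, is higher than that on the substituted carbon at terminal nitrogen path, -74.7 kcal/mol.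

Take one more look at the barriers, this time from the method that made the geometries. The barrier in electronic energy above the separated molecules at B3LYP-D3(BJ)/def2-SVP in the gas phase on the substituted carbon at terminal nitrogen path, 13.6 kcal/mol, is higher than that on the substituted carbon at substituted nitrogen path, 8.7 kcal/mol.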